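Student: In this rearrangement the amino group ends up on another carbon. How does it get there, and what does the trip cost?

Tutor: Let us start at the reactant end, with every bond still as drawn. The reactant is `[H]/[N:1]=[C:7](/[C:9](O)=[C:8](/C)O)[NH2:3]`. C7 carries two nitrogens: the imine nitrogen N1 through a double bond, and the amino nitrogen N3 through a single bond. C7 is also joined to C9, which bears a hydroxyl group, and C9 is double-bonded to C8, which bears a methyl group and a second hydroxyl group. The product is `C[C:8](O)([C:9](O)=[C:7]=[NH:1])[NH2:3]`. There N3 stands on C8, beside the methyl and the hydroxyl group, and C7 keeps only N1 and C9 as neighbours.

Read the two drawings against each other. C8-N3 forms. C7-N3 breaks. C9-C8 drops to a single bond, and C9-C7 rises to a double bond. The atoms N3, C7, C9 and C8 are the ones involved, so the reacting atoms close a ring of four at the transition state.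

That leaves several questions. Where do N3 and its two carbons stand at points along the way? Where does the transition state lie? How high is the barrier? Does the path pause anywhere in a minimum?

Two conventions are needed for what the calculation gives. For the bonds, the bond orders are of Wiberg's kind, in the IAO basis and the charges are IAO charges. For the energies, unless something else is named, an energy here is an electronic energy at B3LYP-D3(BJ)/def2-SVP in the gas phase, and a barrier is counted from the minimum at the reactant end of the path.

Now walk along the path and watch N3, with one eye on its distance to C8 and the other on its bond to C7. The calculation gives a point near the start of the stretch: 26% into the stretch of the path in which the bonds change, the electronic energy at B3LYP-D3(BJ)/def2-SVP in the gas phase stands at 49.5 kcal/mol above the minimum at the reactant end of the path; C8-N3 is 2.49 Å long (bond order 0.04), C7-N3 is 1.45 Å long (1.01).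

Next, look for the top of the path. In the calculation, the transition state lies at 50% of the stretch of the path in which the bonds change. By another yardstick, judged by how far the bond changes have come, the transition state is early. The height of that top comes out as a barrier of 68.7 kcal/mol in electronic energy above the minimum at the reactant end of the path at B3LYP-D3(BJ)/def2-SVP in the gas phase. On the same geometries the calculation also gives a barrier of 65.5 kcal/mol in electronic energy above the minimum at the reactant end of the path at ωB97M-V/def2-TZVP//B3LYP-D3(BJ)/def2-SVP in the gas phase.

Your question on how the amino group travels has a second side: how far along is each of the two bonds to N3 when it is midway through its change? For the new bond the calculation finds that C8-N3 is half changed at 52% of the stretch of the path in which the bonds change. For the old one it finds that C7-N3 is half changed at 73% of that stretch. As for a pause on the way, the path runs in two stages through a single transition state, with no minimum between them.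

What remains is the far end, where N3 is to be found on its new carbon, and there the calculation places the atoms as follows: 100% into the stretch of the path in which the bonds change, the electronic energy at B3LYP-D3(BJ)/def2-SVP in the gas phase stands at 43.4 kcal/mol above the minimum at the reactant end of the path; C8-N3 is 1.47 Å long (bond order 0.96), C7-N3 is 2.33 Å long (0.09).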